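From left to right in `[CH:5]#[N+:6][NH-:1].CN(C)[CH:2]=[CH2:9]>>CN(C)[C@@H:2]1[CH:5]=[N:6][NH:1][CH2:9]1`, the bonds to be made are C5-C2 and N1-C9, and the bonds to be reduced by one order are C5-N6 and C2-C9. As drawn, from left to right, this step is a 1,3-dipolar cycloaddition of a nitrile imine to an alkene. Neither partner loses a bond outright: every pair of atoms joined on the left stays joined on the right.

The left-hand partner, `[CH:5]#[N+:6][NH-:1]`, is a chain of three heavy atoms: C5, N6 and N1. C5 is a carbon with one hydrogen, joined to N6 by a triple bond. N6 carries no hydrogen and bears a formal positive charge. N1 is joined to N6 by a single bond, carries one hydrogen and bears a formal negative charge. So this partner has nothing beyond hydrogen on either end of the chain.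

The other partner, `[CH2:9]=[CH:2]N(C)C`, is an enamine. Its double bond runs between C2 and C9. C2 carries one hydrogen and the dimethylamino group, whose nitrogen is bonded directly to this reacting carbon. C9 is a plain methylene end with two hydrogens.

The pairing is then easy to read. C5 of the nitrile imine bonds to C2, the carbon with the dimethylamino group, and N1 bonds to C9, the methylene end. At the saddle point the reacting atoms C5, N6, N1, C9 and C2 form a ring of five atoms.

The product is `CN(C)[C@@H:2]1[CH:5]=[N:6][NH:1][CH2:9]1`. Here C5-N6 drops to a double bond and C2-C9 drops to a single bond. The formal charges on N6 and N1 are gone. The drawn molecule is a five-membered ring that runs from C2 to C5, N6, N1, C9 and back to C2. C5 keeps its hydrogen, and N1 keeps its hydrogen. The dimethylamino group stays on C2, which is now a ring carbon bonded to both C5 and C9. C2 carries four different groups, and the drawing gives it one configuration.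

How far have the two new bonds, C5-C2 and N1-C9, come at the saddle point?

How far a bond has come means the share that it has made of its change in Wiberg bond order between the path's two ends; energies are electronic, at B3LYP-D3(BJ)/def2-SVP, in the gas phase, counted from the complex of the two partners. The barrier comes to 17.8 kcal/mol, the reaction energy to -45.9 kcal/mol. The saddle point in numbers: C5-C2 2.47 Å (bond order 0.25) and N1-C9 2.19 Å (bond order 0.33). At the saddle point the two forming bonds have come 29% of their way on the mean; its class, 273 steps computed alike, has a median of 23%, with eight of ten from 19% to 26%: this step lies over the upper end of that span. These steps split at their median reaction energy, -56.0 kcal/mol: the more downhill half has its saddle points at a median of 22%, the other half at 25%: in this class the bonds have come less far at the saddle points of the more downhill steps; this step is of the less downhill half. Three classes computed alike, in the order of their median reaction energies, each with that median and with the median of how far the bonds have come at its saddle points: this step's class, 273 steps: -56.0 kcal/mol, 23%; a six-electron ring closure of a dienylketene to a cyclohexa-2,4-dienone, 94 steps: -28.2 kcal/mol, 28%; a [2+2] cycloreversion of a beta-lactone to a ketene and a carbonyl compound, 143 steps: +25.4 kcal/mol, 62%. For steps of this kind the more reliable ωB97M-V/def2-TZVP puts the reaction energy about 7 kcal/mol lower than B3LYP-D3(BJ)/def2-SVP does, which would make it about -53 kcal/mol for this step. At ωB97M-V/def2-TZVP the median reaction energy for this step's class would be about -63 kcal/mol in place of -56.0 kcal/mol.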